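The forecaster was shown the drawn structures, the bonds that change, the level and the medium, and no number of the calculation. The reactant `Clc1cccc([C@H:1]2[CH:4]=[CH:8][CH2:9][N:6]=[N:2]2)c1` is a six-membered ring of C1, C4, C8, C9, N6 and N2. C1 carries the meta-chlorophenyl group and one hydrogen. C4 and C8 share a carbon-carbon double bond, C9 is a methylene, and N6 and N2 share a nitrogen-nitrogen double bond. On the other side of the arrow stand the diene `[CH2:9]=[CH:8]/[CH:4]=[CH:1]/c1cccc(Cl)c1` and dinitrogen `[N:6]#[N:2]`. Two ring bonds break, C1-N2 and C9-N6. C1-C4 and C8-C9 rise to double bonds, C4-C8 drops to a single bond, and N6-N2 becomes a triple bond.

The step drawn here, read from left to right, is a retro-Diels-Alder loss of dinitrogen from a 3,6-dihydropyridazine to a diene.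

The forecaster reasoned that the two carbon-nitrogen bonds would stretch to different extents at the transition state. It reasoned that stretching C1-N2 would place radical or allylic character at a benzylic position that the arene could delocalize. The forecaster expected C9-N6 to stretch less at the unsubstituted methylene. The forecaster concluded that C1-N2 should be the longer of the two, and it guessed a distance for each. The forecaster argued that the large stabilization from forming dinitrogen should make the step strongly exothermic. It concluded that the transition state should resemble the reactant and stand early. The forecaster thought that this loss of dinitrogen should need only mild heating. It expected benzylic assistance at C1 to lower the cost further, and it guessed a barrier on those terms.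

Energies come before geometry here. Energies are given in electronic energy at ωB97M-V/def2-TZVP//B3LYP-D3(BJ)/def2-SVP in the gas phase, unless something else is named, and a barrier is counted from the reactant at its lowest located minimum. For the step as drawn, the calculation assigns a -40.8 kcal/mol reaction energy in electronic energy between the separate, relaxed molecules of the two sides at ωB97M-V/def2-TZVP//B3LYP-D3(BJ)/def2-SVP in the gas phase. The computed path has a barrier in electronic energy above the reactant at its lowest located minimum at ωB97M-V/def2-TZVP//B3LYP-D3(BJ)/def2-SVP in the gas phase that comes to 9.4 kcal/mol. The blind forecast of 26.0 kcal/mol for the barrier in electronic energy above the reactant at its lowest located minimum at ωB97M-V/def2-TZVP//B3LYP-D3(BJ)/def2-SVP in the gas phase came out 16.6 kcal/mol too high. The path has a single stage.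

The saddle point on that path is the structure to inspect next, beginning at the carbon that bears the aryl group. The optimised reactant has a C1-N2 distance of 1.52 Å at the reactant end of the path, against a C1-N2 distance of 1.91 Å at the transition state. The forecast of 2.15 Å for C1-N2 came out 0.24 Å too long. At the methylene end of the ring, the optimised reactant has a C9-N6 distance of 1.51 Å at the reactant end of the path, against a C9-N6 distance of 1.69 Å at the transition state. The forecast of 1.85 Å for C9-N6 came out 0.16 Å too long. C1-N2 at the transition state, 1.91 Å, is longer than C9-N6, 1.69 Å.

Charges are IAO charges and bond orders are Wiberg bond orders in the IAO basis, at B3LYP-D3(BJ)/def2-SVP. The saddle point shows C1-N2 with a bond order of 0.54 at the transition state and C9-N6 with a bond order of 0.71. Along the carbon chain of the new diene it shows C1-C4 with a bond order of 1.24, C4-C8 with a bond order of 1.64 and C8-C9 with a bond order of 1.20. Between the two nitrogens stands N6-N2 with a bond order of 2.31. C1-N2 has covered 42% of the way to its product bond order, and C9-N6 has covered 26% of the way to its product bond order. On average the two breaking bonds stand at 34% of their change in bond order. That leaves the position of the saddle point on the path. The blind forecast that the transition state would be early holds: the transition state is early.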